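`[Ru:3]<-1([Cl:6])(<-[C]2N(CCN2c2c(C)cc(cc2C)C)c2c(cc(C)cc2C)C)(=[CH:2]c2ccc(F)cc2)([Cl:4])<-[CH:5](c2cn(c([nH]c2=O)=O)COCCO)=[CH2:1]1`

Both sides of the step keep the fluorophenyl ring on C2 and the uracil ring on C5, one of whose nitrogens carries a hydroxyethoxymethyl arm. The step takes a ruthenium benzylidene complex holding a vinyl uracil to a metal-containing ring: `[Ru:3]<-1([Cl:6])(<-[C]2N(CCN2c2c(C)cc(cc2C)C)c2c(cc(C)cc2C)C)(=[CH:2]c2ccc(F)cc2)([Cl:4])<-[CH:5](c2cn(c([nH]c2=O)=O)COCCO)=[CH2:1]1>>[Ru:3]1([Cl:6])([Cl:4])([C@@H:2]([CH2:1][C@H:5]1c1c(=O)[nH]c(=O)n(c1)COCCO)c1ccc(F)cc1)<-[C]1N(CCN1c1c(cc(C)cc1C)C)c1c(C)cc(C)cc1C`. The step is the closure of a four-membered ring from a ruthenium carbene and a bound alkene. At the start Ru3 bears a dimesityl imidazolidinylidene carbene and two chloride ligands. This is one step of the cycle, from a complex treated as formed. In the drawing C2-C1 forms; the side-on hold of the alkene gives way to a bond from C5 to Ru3. The new ring holds Ru3, C2, C1 and C5. Energies and structures were obtained with a neural network potential, OrbMol v2; OrbMol v2 aims to copy ωB97M-V/def2-TZVPD, and a small network taught at this level on similar steps corrected both geometries and energies. The complex was treated as a singlet at all three points.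

The forecaster had the drawing, the kind of step, the method and a note on the starting form, and no number. The forecaster noted that C2 joined the unsubstituted alkene end C1 while C5 stayed on the metal, and it judged such a closure easy and almost synchronous, as the carbene and the alkene were already held together. It reasoned that strong donation from the saturated carbene supported the metal as electron density moved into the new framework, and it expected the two chlorides to open out. It judged that bond formation at the bare methylene end avoided crowding at the new bond, yet it expected the mesityl rings to press against the fluorophenyl group. It reasoned that turning the benzylidene out of conjugation cost some energy, as the fluorophenyl group stabilised the starting carbene. It also reasoned that the electron-poor uracil ring strengthened back-donation into the alkene, which steadied the starting complex and raised the barrier a little. The forecaster added these costs to the barrier of an unhindered ethylene closure and expected a moderately early saddle point, with the forming bond still well stretched.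

What does the closure cost? Numbers mean gas-phase electronic energy, counted from the starting form. The calculation gave a climb of 2.6 kcal/mol to the saddle point. The barrier comes from a single initial conformer. The guess for the barrier, 10.0 kcal/mol, proved 7.4 kcal/mol too high. The step ends 1.0 kcal/mol below its start, leaving 3.6 kcal/mol for the reverse step. One barrier of the step, forward or back, lies near the method's error. The electronic energies hold no zero-point energy.

How far has the ring formed at the transition state? C2-C1 is 2.04 Å in the transition state and 1.59 Å after the step. The guess for C2-C1 at the saddle, 2.12 Å, proved 0.08 Å too long. C5-C1 is 1.36 Å before the step, 1.42 Å in the transition state and 1.58 Å after the step. Ru3-C2 runs from 1.84 Å before the step to 1.87 Å at the transition state and to 1.96 Å after the step. Ru3-C5 goes from 2.15 Å at the saddle to 1.97 Å after the step. Ru3-C1 is 2.27 Å at the saddle and 2.21 Å after the step. At the end C1 is within reach of Ru3, a contact that is not drawn. What happens to the angles at the metal? The angle C2-Ru3-C5 is 111° before the step, 96° at the saddle and 88° after the step. The angle Cl4-Ru3-Cl6 reads 172° at the saddle point, against 170° before the step and 176° after the step.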